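Two bonds have to change in `c1cc[n:6]cc1.Fc1ccc([CH2:9][Cl:7])cc1>>Fc1ccc([CH2:9][n+:6]2ccccc2)cc1.[Cl-:7]`: N6-C9 forms and C9-Cl7 breaks. The step drawn here, read from left to right, is a Menshutkin-type alkylation of an azine at nitrogen by an alkyl halide. Reading it as a bench chemist, I start with who ends up attached to whom. The ring nitrogen N6 of `c1cc[n:6]cc1` becomes joined to the methylene carbon C9 of `Fc1ccc([CH2:9][Cl:7])cc1`, and the chlorine Cl7 leaves that carbon with a negative charge. Two neutral molecules go in, and a cation and an anion come out, with the formal positive charge drawn on N6. The carbon-fluorine bond stands unchanged on both sides of the arrow.

So what number do I write down for the barrier of this step? From which starting point is it counted: the two molecules apart, or the two already sitting together? How far does it move with the level of theory, on identical structures? And what does the surrounding medium do to it?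

Before any number, the terms: what follows is electronic energy at ωB97M-V/def2-TZVP on geometries from B3LYP-D3(BJ)/ma-def2-SVP (with p functions on hydrogen) in a conductor-like polarizable continuum model of acetonitrile wherever nothing else is named, with each barrier counted from the separated molecules; the geometries were optimised in that medium too. On those terms, the step has a barrier in electronic energy above the separated molecules at ωB97M-V/def2-TZVP//B3LYP-D3(BJ)/ma-def2-SVP (with p functions on hydrogen) in a conductor-like polarizable continuum model of acetonitrile that comes to 15.2 kcal/mol.

The path also has a minimum at its reactant end, where the two partners sit as a complex. Counted from there, the same saddle point carries a barrier in electronic energy above the complex of the two partners at ωB97M-V/def2-TZVP//B3LYP-D3(BJ)/ma-def2-SVP (with p functions on hydrogen) in a conductor-like polarizable continuum model of acetonitrile that comes to 18.2 kcal/mol. Both numbers belong to one saddle point, and what changes is where the ruler is laid. For the distance between the two starting points, counted from the complex of the two partners the barrier in electronic energy at B3LYP-D3(BJ)/ma-def2-SVP (with p functions on hydrogen) in a conductor-like polarizable continuum model of acetonitrile is 3.5 kcal/mol higher than counted from the separated molecules. One caution: in a basis of this size each partner borrows the other's basis functions once the two are close, which lowers the complex and the transition state by a few kcal/mol against the separated molecules (basis-set superposition).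

Next I leave every atom where it is and change only the way the energy is worked out on those structures. On the geometries optimised at B3LYP-D3(BJ)/ma-def2-SVP (with p functions on hydrogen), the saddle point's and those of the minima on both sides, the barrier in electronic energy above the separated molecules in a conductor-like polarizable continuum model of acetonitrile comes to 6.0 kcal/mol at B3LYP-D3(BJ)/ma-def2-SVP (with p functions on hydrogen), 9.2 kcal/mol at B3LYP-D3(BJ)/def2-TZVP, 15.0 kcal/mol at ωB97X-D/def2-TZVP and 15.2 kcal/mol at ωB97M-V/def2-TZVP.

The last thing to vary is the medium around the reacting pair, again on structures left as they were. Take one continuum to begin with: going from the gas phase to a conductor-like polarizable continuum model of dichloromethane at B3LYP-D3(BJ)/ma-def2-SVP (with p functions on hydrogen), both on the geometries optimised in a conductor-like polarizable continuum model of acetonitrile, in electronic energy, lowers the barrier, counted from the separated molecules, by 6.3 kcal/mol. Swap the continuum and the comparison runs again: going from the gas phase to a conductor-like polarizable continuum model of acetonitrile at B3LYP-D3(BJ)/ma-def2-SVP (with p functions on hydrogen), both on the geometries optimised in a conductor-like polarizable continuum model of acetonitrile, in electronic energy, lowers the barrier, counted from the separated molecules, by 7.1 kcal/mol. One further swap remains: going from the gas phase to a conductor-like polarizable continuum model of water at B3LYP-D3(BJ)/ma-def2-SVP (with p functions on hydrogen), both on the geometries optimised in a conductor-like polarizable continuum model of acetonitrile, in electronic energy, lowers the barrier, counted from the separated molecules, by 7.3 kcal/mol.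

That leaves where the step leads, to `Fc1ccc(C[n+]2ccccc2)cc1` and `[Cl-]`. The step has a reaction energy in electronic energy between the minima at the two ends of the path at B3LYP-D3(BJ)/ma-def2-SVP (with p functions on hydrogen) in a conductor-like polarizable continuum model of acetonitrile that comes to -23.0 kcal/mol. It also has a reaction energy in electronic energy between the minima at the two ends of the path at ωB97M-V/def2-TZVP//B3LYP-D3(BJ)/ma-def2-SVP (with p functions on hydrogen) in a conductor-like polarizable continuum model of acetonitrile that comes to -15.6 kcal/mol.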